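Here is the step on the board today: `CC[S@:5]([CH2:8][CH3:9])=[N:2]S(=O)(=O)c1ccco1>>[CH2:9]=[CH2:8].CC[S:5][NH:2]S(=O)(=O)c1ccco1`. On seeing these structures the forecaster thought of one cyclic motion: N2 would reach over to H9 while C8-S5 would stretch.

Before we follow that thought, read the drawing with me. S5 carries two ethyl groups and a double bond to N2, and N2 bears a sulfonyl group attached to a furan ring. C8 is the carbon bound to S5, and its neighbour C9 carries H9. The H9-N2 bond forms, while H9-C9 and C8-S5 break, C9-C8 rises to a double bond, and N2-S5 drops to a single bond. As drawn, from left to right, this step is a syn elimination of a sulfilimine over five centres, the nitrogen taking the beta hydrogen, giving an alkene and a sulfenamide.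

What about the cost of this motion? The sulfonyl group should pull electron density away from N2, and that should make the nitrogen a weaker base and raise the price of taking the hydrogen. On the other side, the forecaster judged N2 still more basic than the oxygen of the analogous sulfoxide. A plain ethyl group would give the beta hydrogen no activation. The forecaster weighed these points and named one figure for the barrier.

And the geometry? The forecaster expected C8-S5 to be clearly stretched at the top of the climb. The forecaster also expected H9-N2 to be noticeably longer there than a finished nitrogen-hydrogen bond. Bond making and bond breaking should each stand about midway, and the forecaster concluded that the transition state would be central.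

Now let us turn to the calculation: here the level is ωB97M-V/def2-TZVP//B3LYP-D3(BJ)/def2-SVP in the gas phase, energies are told in electronic energy and a barrier is measured from the reactant at its lowest located minimum, save where something else is named. For the overall step you get a reaction energy of 7.6 kcal/mol between the separate, relaxed molecules of the two sides, in electronic energy at ωB97M-V/def2-TZVP//B3LYP-D3(BJ)/def2-SVP in the gas phase. How high is the climb? It comes out as a 34.8 kcal/mol barrier above the reactant at its lowest located minimum, in electronic energy at ωB97M-V/def2-TZVP//B3LYP-D3(BJ)/def2-SVP in the gas phase. The blind forecast of 27.0 kcal/mol for the barrier in electronic energy above the reactant at its lowest located minimum at ωB97M-V/def2-TZVP//B3LYP-D3(BJ)/def2-SVP in the gas phase lies 7.8 kcal/mol under the calculated value.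

Next, take the C8-S5 bond, the one that ties the departing ethene unit to sulfur. The calculation has a C8-S5 distance of 1.83 Å at the reactant end of the path and a C8-S5 distance of 2.42 Å at the transition state. The forecast of 2.35 Å for C8-S5 is 0.07 Å shorter than the calculated value and counts as a hit.

What about the hydrogen's new partner? For the bond to nitrogen, the optimised structures give an H9-N2 distance of 1.42 Å and an H9-N2 distance of 1.03 Å at the product end of the path. The blind forecast of 1.35 Å for H9-N2 at the transition state is 0.07 Å shorter than the calculated value and counts as a hit.

And the bond that the hydrogen leaves? Here you read an H9-C9 distance of 1.10 Å at the reactant end of the path and an H9-C9 distance of 1.29 Å at the transition state.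

Lengths are one yardstick, so how far have the bonds come by the other? Bond orders are Wiberg bond orders in the IAO basis and charges are IAO charges, at B3LYP-D3(BJ)/def2-SVP. The computed orders are H9-N2 with a bond order of 0.36 at the transition state, H9-C9 with a bond order of 0.52 and C8-S5 with a bond order of 0.42. Between the two carbons you find C9-C8 with a bond order of 1.38.

What do the atoms at the breaking bond carry? Sulfur shows a charge of 0.86 e on S5 at the reactant end of the path and a charge of 0.49 e on S5 at the transition state. Its carbon partner shows a charge of -0.33 e on C8 at the reactant end of the path and a charge of -0.22 e on C8 at the transition state.

Now you can put the bonds on one scale. H9-N2 stands at 42% of its change in bond order, H9-C9 stands at 45% of its change in bond order, and C8-S5 stands at 54% of its change in bond order. H9-C9 and H9-N2 are about equally far along at the transition state. On average the three forming and breaking bonds stand at 47% of their change in bond order at the transition state, and the calculation adds a synchronicity of 0.93 at the transition state.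

That leaves the look of the transition state as a whole: the blind forecast that the transition state would be central holds: the transition state is central.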